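Study notes, one step to keep: `C[C:5]#[N+:8][N-:1]c1ccccc1.Cl[C:4]#[CH:2]>>C[c:5]1[n:8][n:1](-c2ccccc2)[c:4](Cl)[cH:2]1`.

The forecaster reasoned at first sight that no bond would need to break and that both triple bonds would merely lose order. The step should then be strongly exothermic, and the transition state should sit early on the path with both new bonds still long.

As drawn, from left to right, this step is a 1,3-dipolar cycloaddition of a nitrile imine to an alkyne. Partner A is `C[C:5]#[N+:8][N-:1]c1ccccc1`, which bears N1, C5 and N8, and partner B is `[CH:2]#[C:4]Cl`, which bears C2 and C4. C5 carries the methyl group and is triple-bonded to N8, which is joined to N1, and N1 carries the phenyl ring. C4 carries the chlorine and shares the other triple bond with C2. Two bonds form: C5-C2 and N1-C4. The product is a five-membered ring.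

The forecaster pictured the dipole as electron-rich. It reasoned that the methyl group on C5 would push electron density toward that end and that the phenyl ring on N1 would spread the charge of the nitrogen away. It thought that chlorine on C4 would make the alkyne electron-poor and would give C2 the larger coefficient of the empty orbital. It expected the main interaction to run between C5 and C2, so C5-C2 should be clearly shorter than N1-C4 at the transition state. It argued that the nitrogen would be the less reactive end and that C4 would be the less electrophilic alkyne carbon, which should leave N1-C4 the longer contact.

For the barrier, the forecaster thought that a reactive dipole and a halogen-bearing alkyne should make a good pair. It also judged that a terminal alkyne would be a relatively poor dipolarophile and that the methyl group would slightly dampen the dipole. The forecaster inferred its figure for the electronic barrier from these points.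

Geometry of the saddle point comes first. The optimised structure has a C5-C2 distance of 2.34 Å at the transition state. The forecast of 2.20 Å for C5-C2 came out 0.14 Å too short, which counts as a hit. The second forming bond stands at an N1-C4 distance of 2.54 Å. The forecast of 2.50 Å for N1-C4 came out 0.04 Å too short, which counts as a hit. The ring closes with a C5-C2 distance of 1.42 Å at the product end of the path and an N1-C4 distance of 1.37 Å.

Next, how far the bonding has come. By bond order is meant the Wiberg bond order in the IAO basis, by charge the IAO charge, at B3LYP-D3(BJ)/def2-SVP. The new bonds show a C5-C2 bond order of 0.21 at the transition state and an N1-C4 bond order of 0.14. The two old multiple bonds show a C5-N8 bond order of 2.13 and a C2-C4 bond order of 2.61. C5-C2 has covered 16% of the way to its product bond order, and N1-C4 has covered 12% of the way to its product bond order. On average the two forming bonds stand at 14% of their change in bond order. Along the path the bonds change in one stage. The blind forecast that the transition state would be early holds: the transition state is early.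

Energies come in next. Unless something else is named, barriers are counted from the separated molecules and given in electronic energy, in the gas phase, at ωB97M-V/def2-TZVP//B3LYP-D3(BJ)/def2-SVP. The separate molecules give the orbital picture: partner A has the HOMO of partner A at -5.4 eV at B3LYP-D3(BJ)/def2-SVP and the LUMO of partner A at -1.0 eV at B3LYP-D3(BJ)/def2-SVP, and partner B has the HOMO of partner B at -7.5 eV at B3LYP-D3(BJ)/def2-SVP and the LUMO of partner B at 0.9 eV at B3LYP-D3(BJ)/def2-SVP. The gap from the HOMO of partner A to the LUMO of partner B at B3LYP-D3(BJ)/def2-SVP, 6.3 eV, is smaller than the gap from the HOMO of partner B to the LUMO of partner A at B3LYP-D3(BJ)/def2-SVP, 6.6 eV. Partner A has given up 0.06 e of charge at the transition state, and partner B has taken up 0.06 e of charge at the transition state.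

Now the cost of reaching the saddle point. The electronic distortion energy of partner B at B3LYP-D3(BJ)/def2-SVP in the gas phase, 6.1 kcal/mol, is smaller than that of partner A, 8.0 kcal/mol. The 8.0 kcal/mol of electronic energy to distort partner A, the 6.1 kcal/mol of electronic energy to distort partner B and the electronic interaction energy of -10.3 kcal/mol between them add up to the barrier of 3.8 kcal/mol in electronic energy above the separated molecules at B3LYP-D3(BJ)/def2-SVP in the gas phase. Across the whole step the calculation gives a -112.8 kcal/mol reaction energy between the separate, relaxed molecules of the two sides, in electronic energy at ωB97M-V/def2-TZVP//B3LYP-D3(BJ)/def2-SVP in the gas phase. Now the medium. The barrier, counted from the separated molecules, moves by 0.1 kcal/mol on the way from the gas phase into the SMD (solvation model based on density) continuum model of acetonitrile, at B3LYP-D3(BJ)/def2-SVP, in electronic energy: the two values count as about the same.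

Last comes the height of the barrier across methods. With the saddle point and the minima on both sides kept as optimised at B3LYP-D3(BJ)/def2-SVP, the barrier in electronic energy above the separated molecules in the gas phase comes to 3.8 kcal/mol at B3LYP-D3(BJ)/def2-SVP, 9.4 kcal/mol at B3LYP/6-31G(d), 2.7 kcal/mol at B3LYP-D3(BJ)/6-31G(d), 7.7 kcal/mol at ωB97X-D/6-311+G(d,p) and 7.4 kcal/mol at ωB97M-V/def2-TZVP. The blind forecast of 11.0 kcal/mol for the barrier in electronic energy above the separated molecules at ωB97M-V/def2-TZVP//B3LYP-D3(BJ)/def2-SVP in the gas phase came out 3.6 kcal/mol too high.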